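On seeing the structures, the forecaster thought of a cycloaddition in which a linear three-atom unit would add across a carbon-carbon double bond. As drawn, the reaction is `Cl[C:3]#[N+:2][O-:4].COC(=O)[C:1](F)=[CH2:5]>>COC(=O)[C@@:1]1(F)[O:4][N:2]=[C:3](Cl)[CH2:5]1`. Partner A is `[O-:4][N+:2]#[C:3]Cl`, which bears N2, C3 and O4, and partner B is `[CH2:5]=[C:1](F)C(=O)OC`, which bears C1 and C5. Two new bonds appear in the product, C3-C5 and O4-C1, and with them a ring of five atoms closes. No bond of either molecule is cut.

What would such a saddle point look like? The forecaster reasoned that C1, which carries both the fluorine and the ester group, would be the harder carbon to reach. It reasoned that C5, the terminal methylene end, should take the carbon end of the three-atom unit readily. The carbon-carbon contact was therefore expected to be the shorter of the two at the saddle point, and the carbon-oxygen contact was expected to be the longer.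

How high would the climb be? The forecaster argued that fluorine and ester should draw electron density out of the alkene, which it thought would suit the oxygen end of the other molecule. It also argued that the chlorine would leave that molecule short of electrons, so the electronic pairing was expected to be imperfect. A barrier of middling height was the guess that came of these two thoughts.

Where on the path would the saddle point lie? The forecaster assumed that additions of this kind should release a great deal of energy. It concluded that the transition state would come early, with both new bonds still long.

Now the geometry of the five-membered ring of reacting atoms, with the ester carbonyl group s-cis to the reacting C1-C5 double bond. The optimised saddle point has C3-C5 measuring 2.24 Å at the transition state. The forecast of 2.18 Å for C3-C5 was 0.06 Å too short, which counts as a hit. At the far end of the path the same contact has settled into a normal bond, with C3-C5 measuring 1.50 Å at the product end of the path.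

The second contact is the one to the carbon that bears fluorine and ester. Here the computed structure shows O4-C1 measuring 2.51 Å at the transition state. On this distance, the forecast of 2.42 Å for O4-C1 was 0.09 Å too short, which counts as a hit.

The next question is how much bonding these distances carry. A word on the measures used: bond orders are Wiberg bond orders in the IAO basis and charges are IAO charges, at B3LYP-D3(BJ)/def2-SVP. By these measures C3-C5 stands at 26% of its change in bond order at the transition state, and O4-C1 stands at 14% of its change in bond order. Over the pair, the two forming bonds have made 20% of their change in bond order on average. The blind forecast that the transition state would be early holds: the transition state is early.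

What does it cost to bring the two molecules into these shapes? For the energies a convention is needed: barriers are counted from the complex of the two partners; unless something else is named they are given in electronic energy, in the gas phase, at ωB97M-V/def2-TZVP//B3LYP-D3(BJ)/def2-SVP. Split into its parts, the 11.5 kcal/mol of electronic energy to distort partner A, the 2.6 kcal/mol of electronic energy to distort partner B and the electronic interaction energy of -11.7 kcal/mol between them add up to the barrier of 2.4 kcal/mol in electronic energy above the separated molecules at B3LYP-D3(BJ)/def2-SVP in the gas phase.

The height of the climb from the complex is the last question, and it depends on the functional chosen. One of them gives a barrier of 14.3 kcal/mol in electronic energy above the complex of the two partners at M06-2X/def2-TZVP//B3LYP-D3(BJ)/def2-SVP in the gas phase. Another yields a barrier of 9.2 kcal/mol in electronic energy above the complex of the two partners at PBE0-D3(BJ)/def2-TZVP//B3LYP-D3(BJ)/def2-SVP in the gas phase. The reference method of this account arrives at a barrier of 12.2 kcal/mol in electronic energy above the complex of the two partners at ωB97M-V/def2-TZVP//B3LYP-D3(BJ)/def2-SVP in the gas phase. The blind forecast of 13.5 kcal/mol for the barrier in electronic energy above the complex of the two partners at ωB97M-V/def2-TZVP//B3LYP-D3(BJ)/def2-SVP in the gas phase was 1.3 kcal/mol too high, which counts as a hit.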